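`COc1ccc([C:1]2=[C:8](C)[CH2:5][N:9]=[N:6][CH2:7]2)cc1`

Start with what the drawing alone can vouch for. A six-membered ring makes up the core of the reactant. Two ring nitrogens, N6 and N9, are joined by a double bond. N6 carries the methylene carbon C7, and N9 carries the methylene carbon C5. Next to these stand the two remaining ring carbons, joined to each other by a double bond: C1 sits beside C7 and bears a para-methoxyphenyl group, while C8 sits beside C5 and bears a methyl group. The two halves of the ring therefore differ: C5-N9 hangs on the side of the methyl group, C7-N6 on the side of the aryl group. The step as drawn is `COc1ccc([C:1]2=[C:8](C)[CH2:5][N:9]=[N:6][CH2:7]2)cc1>>COc1ccc([C:1]([C:8](C)=[CH2:5])=[CH2:7])cc1.[N:9]#[N:6]`. As drawn, from left to right, this step is a retro-Diels-Alder loss of dinitrogen from a 3,6-dihydropyridazine to a diene. Two bonds must break, C5-N9 and C7-N6, and N6 and N9 leave as dinitrogen. The aryl group stays on C1 and the methyl group stays on C8 in the diene. C5-C8 and C1-C7 each rise to a double bond, N6-N9 rises to a triple bond, and C8-C1 drops to a single bond.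

A drawing carries no numbers, so the terms have to be fixed. Energies are given in electronic energy at B3LYP-D3(BJ)/def2-SVP in the gas phase, unless something else is named, and a barrier is counted from the minimum at the reactant end of the path. Likewise, the charges are IAO charges and the bond orders are of Wiberg's kind, in the IAO basis.

Trust nothing yet: which length and which bond order do C5-N9 and C7-N6 carry near the reactant end of the path? 1% into the stretch of the path in which the bonds change, the electronic energy at B3LYP-D3(BJ)/def2-SVP in the gas phase stands at 3.1 kcal/mol above the minimum at the reactant end of the path; C5-N9 is 1.58 Å long (bond order 0.90), C7-N6 is 1.54 Å long (0.92). Where, with C5-N9 and C7-N6 in view, does the transition state lie? The transition state lies at 29% of the stretch of the path in which the bonds change. And how far have the changes at C5 and C7 come there? Judged by how far the bond changes have come, the transition state is central. Fine, but how high is the barrier to breaking C5-N9 and C7-N6? The cleavage of C5-N9 and C7-N6 has a barrier in electronic energy above the minimum at the reactant end of the path at B3LYP-D3(BJ)/def2-SVP in the gas phase that comes to 12.0 kcal/mol. Beside it stands a barrier in electronic energy above the minimum at the reactant end of the path at ωB97M-V/def2-TZVP//B3LYP-D3(BJ)/def2-SVP in the gas phase that comes to 15.1 kcal/mol. The path runs in one stage.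

At which points of the stretch do C5-N9 and C7-N6 reach the midpoint of their change? C5-N9 is half changed at 34% of the stretch of the path in which the bonds change, and C7-N6 is half changed at 37% of that stretch. What is left of C5-N9 and C7-N6 at a point past the transition state? 51% into the stretch of the path in which the bonds change, the electronic energy at B3LYP-D3(BJ)/def2-SVP in the gas phase stands at 4.5 kcal/mol above the minimum at the reactant end of the path; C5-N9 is 2.10 Å long (bond order 0.26), C7-N6 is 2.03 Å long (0.29). But the point at 51% of that stretch is not the path's end: its energy stands 34.9 kcal/mol above the minimum at the product end of the path. The step has a reaction energy in electronic energy between the minima at the two ends of the path at B3LYP-D3(BJ)/def2-SVP in the gas phase that comes to -30.4 kcal/mol. With the geometries unchanged, a better level, ωB97M-V/def2-TZVP, gives this step a reaction energy of -35.5 kcal/mol.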